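`[RhH:4]<-1(<-[C-]#[O+])(<-[CH2:1]=[CH:3]1CN(C)[C@@H]1CCCC[C@H]1N(C(=O)c1ccc(cc1)O)C)(<-[P](C1CCCCC1)(C1CCCCC1)C1CCCCC1)<-[C-]#[O+]`

The cyclohexane ring with its neighbouring nitrogen substituents, the methyl groups on those nitrogens, and the amide that ends in a hydroxyphenyl ring all stay the same on both sides of the step: `[RhH:4]<-1(<-[C-]#[O+])(<-[CH2:1]=[CH:3]1CN(C)[C@@H]1CCCC[C@H]1N(C(=O)c1ccc(cc1)O)C)(<-[P](C1CCCCC1)(C1CCCCC1)C1CCCCC1)<-[C-]#[O+]>>[Rh:4](<-[P](C1CCCCC1)(C1CCCCC1)C1CCCCC1)(<-[C-]#[O+])(<-[C-]#[O+])[C@@H:3](CN([C@H]1[C@@H](CCCC1)N(C(=O)c1ccc(cc1)O)C)C)[CH3:1]`. A neural network potential named OrbMol v2 produced both geometries and energies. Arrows mark ligand atoms that lend electrons to the metal, and arrows from neighbouring carbons stand together for one side-on hold. The ligands of Rh4 at the start include tricyclohexylphosphine and two carbon monoxide ligands; H4 sits on Rh4 as well, and C1 and C3 reach the metal together as the alkene. C1 is a terminal methylene, and C3 carries the chain that runs through a further methylene to a tertiary amine nitrogen. The change drawn is an insertion of an alkene into a rhodium-hydrogen bond that gives the branched alkyl. In the drawing C1-H4 forms while Rh4-H4 and Rh4-C1 break, and C3 ends singly bonded to Rh4, with C1 as a methyl group on it and the chain still attached. The drawing leaves several matters open. How many arrangements of the ligands around Rh4 enter the calculation? How does the alkene lie relative to the hydrogen it receives? How far along is the transfer of H4 in the transition state, and what does the passage cost in energy? One arrangement of the ligands was computed. At the start the alkene lies across the line from Rh4 to H4, so its turn is part of the climb. H4 travels between the metal and C1. Before the step Rh4-H4 is 1.56 Å, at the transition state 1.63 Å; at the transition state C1-H4 is 1.56 Å, after the step 1.09 Å. The alkene carbons stay in reach of the metal: Rh4-C1 measures 2.25 Å at the saddle point, and Rh4-C3 is 2.15 Å in the transition structure. C3-C1 measures 1.43 Å in the transition state, against 1.39 Å before the step and 1.54 Å after the step. For the atoms that exchange H4, at the transition state the angle C3-Rh4-H4 comes to 76°, and at the transition state the angle Rh4-H4-C1 comes to 90°. OrbMol v2 was fitted to ωB97M-V/def2-TZVPD; a small network trained at this level on like steps corrected the electronic energies. The electronic energies hold no zero-point energy, while a hydrogen moves in this step. Barriers count from the starting minimum, in gas-phase electronic energy. The climb reaches a saddle point 16.2 kcal/mol above the start. The path began from a single starting conformer. The step ends 1.5 kcal/mol below its start, leaving a return barrier of 17.7 kcal/mol.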